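As drawn, `O[C:1]1([OH:3])N[CH2:5]1` is a three-membered ring made of C1, a nitrogen and the methylene carbon C5. C1 carries two hydroxyl groups, and one of them is O3 with its hydrogen H3. The other molecule, `C[CH:4]=[CH2:9]`, is an alkene whose double bond joins C4, which bears a methyl group, to the unsubstituted methylene end C9. The product `C[CH:4]([CH3:9])[CH2:5]N[C:1](O)=[O:3]` is an open chain. The nitrogen now links C5 to a carbon that holds one hydroxyl group and one doubly bonded oxygen, and C4 has become a saturated carbon with two methyl groups on it.

Reading the two sides against each other gives the list of changes. C4-C5 forms and C9-H3 forms. O3-H3 breaks and C5-C1 breaks, so the small ring opens between its two carbon atoms while the nitrogen keeps both of its neighbours. C1-O3 rises to a double bond and C4-C9 drops to a single bond. At the saddle point the reacting atoms form a ring of six atoms: C1, O3, H3, C9, C4 and C5.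

What is open is the height of the barrier, and how far that number depends on the level at which it is evaluated. On conventions: the level is B3LYP-D3(BJ)/def2-SVP in the gas phase and the energies are given in electronic energy, unless something else is named; a barrier is counted from the separated molecules. The saddle point and the minima on both sides were optimised there, and the other levels are single points on those structures. At the geometry's own level the step has a barrier in electronic energy above the separated molecules at B3LYP-D3(BJ)/def2-SVP in the gas phase that comes to 31.0 kcal/mol. What does the same saddle point give with the dispersion term left out? The answer of the calculation is a barrier in electronic energy above the separated molecules at B3LYP/def2-SVP//B3LYP-D3(BJ)/def2-SVP in the gas phase that comes to 37.4 kcal/mol. Two levels with another basis set come next. One of them yields a barrier in electronic energy above the separated molecules at M06-2X/def2-TZVP//B3LYP-D3(BJ)/def2-SVP in the gas phase that comes to 42.2 kcal/mol. The other returns a barrier in electronic energy above the separated molecules at ωB97M-V/def2-TZVP//B3LYP-D3(BJ)/def2-SVP in the gas phase that comes to 41.7 kcal/mol.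

Now the differences against the geometry's own level, in the same order. For the dispersion term, at B3LYP-D3(BJ)/def2-SVP, in electronic energy, the D3(BJ) dispersion term lowers the barrier, counted from the separated molecules, by 6.4 kcal/mol. Then, going from B3LYP-D3(BJ)/def2-SVP to M06-2X/def2-TZVP//B3LYP-D3(BJ)/def2-SVP, in electronic energy in the gas phase, raises the barrier, counted from the separated molecules, by 11.3 kcal/mol. Finally, going from B3LYP-D3(BJ)/def2-SVP to ωB97M-V/def2-TZVP//B3LYP-D3(BJ)/def2-SVP, in electronic energy in the gas phase, raises the barrier, counted from the separated molecules, by 10.7 kcal/mol.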